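Take this molecule: `COc1cc[c:1]([N:6]([C:4](=[O:2])[c:3]2ccc(-c3ccccc3)cc2)[CH3:5])cn1`. Behind both geometries and energies stands a neural network potential named OrbMol v2. Begin at the far end, at the outer phenyl ring, which hangs on a benzene ring at the position opposite C3. From C3 the chain steps to the carbonyl carbon C4, which carries O2 and joins the amide nitrogen N6. Now come in from the other end. A methoxy group sits on a pyridine ring, on the carbon beside the ring nitrogen. Walk from that ring nitrogen past a ring carbon bearing hydrogen and you reach C1, which also joins N6. The methyl carbon C5 fills the third place on N6. No bond forms or breaks: this is a rotation about the carbon-nitrogen bond in an N-aryl amide. The turning bond is C4-N6, with O2 and C3 on its carbon, and C5 and C1 on its nitrogen.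

The drawing leaves several things open. Which group on N6 lies beside O2 at each end of the turn? How do those groups pass the oxygen at the top? Does the turning bond stretch, and does N6 keep its shape? Do the rings stay still while it turns? What does the crossing cost? The potential was fitted to ωB97M-V/def2-TZVPD.

Start with the placing of the groups. C5 and C1 trade places: C5 is on the side of O2 at the start, C1 at the end. The torsion O2-C4-N6-C5 passes from about 0° through 66° at the saddle point to about 150°. At the saddle point the dihedral angle O2-C4-N6-C1 comes to -68°; it is about -155° at the start and about -10° at the end. At the transition state both groups on N6 lean toward O2, one on each face of the carbonyl plane.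

Now look at the atoms that carry the turn. C4-N6 runs from 1.38 Å at the start to 1.45 Å at the saddle and to 1.38 Å at the end. The sum of the three bond angles at N6 is 356° at the start, about 340° in the transition structure and 357° at the end. At the start C4-O2 is 1.22 Å, at the transition state 1.20 Å, at the end 1.22 Å. C4-C3 stands at 1.49 Å in the transition structure, against 1.50 Å at the start and 1.50 Å at the end. The neighbours join in: C1-N6 turns as well on the way, and the group joined through C4-C3 turns as well.

Last comes the cost. The measure is gas-phase electronic energy, from the starting minimum, save where noted. The crossing takes a 12.7 kcal/mol barrier in electronic energy. A single starting conformer lies behind the barrier. The end lies 3.6 kcal/mol above the start in electronic energy. The profile also carries a barrier of 9.1 kcal/mol in electronic energy for the way back. With thermal terms added, the crossing carries 13.2 kcal/mol as the free energy of activation at 298 K (low modes treated after Grimme). In free energy at 298 K the end lies at 4.1 kcal/mol against the start. Just one of the two ways over the top was followed.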